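Notes to self: one alkene, two azides. Both azides add to the same alkene, `[CH2:5]=[CH:3]COC`, and they differ in one group only: `[N-:8]=[N+:6]=[N:4]c1ccc(F)cc1` carries a 4-fluorophenyl group and `CC(C)(C)[N:4]=[N+:6]=[N-:8]` a tert-butyl group. That group sits directly on N4, the end nitrogen of the azide, and N4 is an atom that gains a bond. On the alkene, C3 bears the methoxymethyl group and C5 is the methylene end. The labelled step for the 4-fluorophenyl member is `Fc1ccc([N:4]=[N+:6]=[N-:8])cc1.COC[CH:3]=[CH2:5]>>COC[C@H:3]1[N:8]=[N:6][N:4](c2ccc(F)cc2)[CH2:5]1`. N4-C5 forms, N8-C3 forms, and the product is a five-membered ring holding N4, N6, N8, C3 and C5.

From the structures alone, what should the swap do? The forecaster reasoned that an aryl group on the azide would lower its unoccupied frontier orbital and help the interaction with the occupied orbital of the alkene. It expected the tert-butyl group to raise the occupied orbital of the azide and to give little help to an alkene that it judged no acceptor. The forecaster assumed that the size of the tert-butyl group close to N4 would raise the barrier relative to the flat aryl group. The forecaster concluded that the 4-fluorophenyl azide would have the lower barrier, and it guessed the size of the gap.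

For the energies, barriers are counted from the separated molecules; unless something else is named they are given in electronic energy, in the gas phase, at ωB97M-V/def2-TZVP//B3LYP-D3(BJ)/def2-SVP. On the ranking of the two azides, the blind forecast that the 4-fluorophenyl member would have the lower barrier holds: the barrier in electronic energy above the separated molecules at ωB97M-V/def2-TZVP//B3LYP-D3(BJ)/def2-SVP in the gas phase for the tert-butyl member, 19.8 kcal/mol, is higher than that for the 4-fluorophenyl member, 17.7 kcal/mol. The blind forecast of 2.0 kcal/mol for the gap by which the 4-fluorophenyl member would lie below the other, both barriers taken in electronic energy above the separated molecules at ωB97M-V/def2-TZVP//B3LYP-D3(BJ)/def2-SVP in the gas phase, came out 0.1 kcal/mol too small, which counts as a hit. In the calculation, the barrier in electronic energy above the separated molecules at ωB97M-V/def2-TZVP//B3LYP-D3(BJ)/def2-SVP in the gas phase of the 4-fluorophenyl member lies 2.1 kcal/mol below that of the tert-butyl member.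

On to the transition states. Bond orders are Wiberg bond orders in the IAO basis, at B3LYP-D3(BJ)/def2-SVP. The varied group stands on N4. The next bond to ask about is N4-C5, then N8-C3 at the other end of the azide. Across the pair, the two members are about the same in the mean share of their change in bond order that the two forming bonds have made, the share of its change in bond order that N4-C5 has made, the share of its change in bond order that N8-C3 has made and the synchronicity, all at the transition state. Within the tert-butyl member, N8-C3 and N4-C5 are about equally far along at the transition state of the tert-butyl member. Along the path, the transition state is early in both members.

Now the end of the step. In the drawn products, N4 keeps its group inside the ring, and N6 and N8 share the double bond. At the product end, the reaction energy in electronic energy between the separate, relaxed molecules of the two sides at ωB97M-V/def2-TZVP//B3LYP-D3(BJ)/def2-SVP in the gas phase for the 4-fluorophenyl member, -32.2 kcal/mol, is lower than that for the tert-butyl member, -30.0 kcal/mol. Finally, at the level of the geometries, the barrier in electronic energy above the separated molecules at B3LYP-D3(BJ)/def2-SVP in the gas phase for the tert-butyl member, 14.3 kcal/mol, is higher than that for the 4-fluorophenyl member, 11.8 kcal/mol.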